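`CCCC[CH2:3][N+:8]#[C-:2]`

C3-C2 and C3-N8 are the two bonds at stake in `CCCC[CH2:3][N+:8]#[C-:2]>>CCCC[CH2:3][C:2]#[N:8]`. Note to self: keep those labels straight, since the atoms trade places in the drawing. The step drawn here, read from left to right, is a rearrangement of an isocyanide to a nitrile.

Start on the left, with `CCCC[CH2:3][N+:8]#[C-:2]`. N8 carries the formal plus charge and C2 the formal minus charge, and a triple bond joins them. C2 is the terminal atom of that unit, with N8 as its sole neighbour. N8 has two neighbours, C2 and C3. C3 is a methylene carbon: it bears two hydrogens, and its remaining bond goes to an unbranched butyl chain that ends in a methyl group. The carbon next to C3 in that chain is a methylene as well.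

Now the right, with `CCCC[CH2:3][C:2]#[N:8]`. Here C3 is bonded to C2, and N8 is the terminal atom, with C2 as its sole neighbour. The formal charges are gone on this side. The triple bond between C2 and N8 is drawn on both sides, so as drawn it stays as it is.

The bookkeeping is short. C3-C2 forms. C3-N8 breaks. That makes two bonds that change, one forming and one breaking, and both of them sit at C3. In plain terms, C3 swaps its partner from N8 to C2, and those two atoms are neighbours within the triple-bonded unit. The two hydrogens on C3 and the butyl chain stay attached to C3 on both sides.

What the reacting atoms bear is quickly listed. C2 and N8 carry nothing beyond each other and C3. C3 carries its hydrogens and the alkyl chain. The chain has no branch and no heteroatom, and neither drawn molecule has a ring. Both sides hold the same atoms, so this is one molecule going over into an isomer of itself, with no second molecule entering or leaving.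

A bond's progress is the share made of its change in Wiberg bond order from end to end of the path; the energies, electronic, in the gas phase, at B3LYP-D3(BJ)/def2-SVP, count from the minimum at the reactant end of the path. The step has a barrier of 43.4 kcal/mol and a reaction energy of -20.0 kcal/mol. At the saddle point C3-C2 measures 1.82 Å (bond order 0.53) and C3-N8 measures 1.88 Å (bond order 0.44). The 195 steps of its class, computed alike, have a median of 61% for how far the two forming and breaking bonds have come at the saddle point, and eight of ten lie between 53% and 62%; here it is 53% on the mean: this step lies at the lower edge of that span, within a point of its end. Three classes, computed alike and ordered by their median reaction energies, each with that median and, behind it, the median of how far the bonds have come at its saddle points: 120 steps of the kind an epoxidation of an alkene by a peracid (the Prilezhaev reaction): -52.6 kcal/mol, 28%; this step's own class, 195 steps: -19.3 kcal/mol, 61%; 143 steps of the kind a [2+2] cycloreversion of a beta-lactone to a ketene and a carbonyl compound: +25.4 kcal/mol, 62%. Within 8 points of the median of this step's class: there lie eight of ten or more of its steps, and so much a next step of the class has to allow for.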